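I start with what is drawn. The fluoro member is `F[C:3]([CH:7]=[CH2:4])=[CH2:1].C[C:6]#[C:5]C#N>>C[C:6]1=[C:5](C#N)[CH2:1][C:3](F)=[CH:7][CH2:4]1`. The trimethylsilyl member is `C[Si](C)(C)[C:3]([CH:7]=[CH2:4])=[CH2:1].C[C:6]#[C:5]C#N>>C[Si](C)(C)[C:3]1=[CH:7][CH2:4][C:6](C)=[C:5](C#N)[CH2:1]1`. The alkyne `C[C:6]#[C:5]C#N` is the same in both. Its C6 carries a methyl group and its C5 carries the cyano group. On the diene, C1 and C4 are the methylene ends. C1-C5 and C4-C6 are the two new bonds, and they close a ring of six atoms. So the reacting carbons carry the same groups in both members. The one change sits on C3. C3 forms neither new bond. It is bonded to C1, so the group stands next to a reacting atom. In one member C3 carries fluorine, and in the other it carries the trimethylsilyl group.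

What would I take from the structures alone? The forecaster reasoned that a group on C3 would act mostly through electronics. It expected the fluoro group to pull electron density away from the diene and slightly raise the barrier. It expected the silyl group to push density into the diene and bring the occupied frontier orbital closer to the empty orbital of the alkyne. The forecaster reasoned, mistakenly, that silicon would also stabilize positive character developing at C3; silicon's well-known stabilization is of positive charge on a β carbon, not on the carbon that bears it. The forecaster concluded that the trimethylsilyl member would have the lower barrier, and it guessed a size for the gap.

The level is ωB97M-V/def2-TZVP//B3LYP-D3(BJ)/def2-SVP in the gas phase, the energies are given in electronic energy and a barrier is counted from the separated molecules, unless something else is named. On the direction, the blind forecast that the trimethylsilyl member would have the lower barrier holds: the barrier in electronic energy above the separated molecules at ωB97M-V/def2-TZVP//B3LYP-D3(BJ)/def2-SVP in the gas phase for the fluoro member, 24.6 kcal/mol, is higher than that for the trimethylsilyl member, 20.6 kcal/mol. The blind forecast of 2.0 kcal/mol for the gap by which the trimethylsilyl member would lie below the other, both barriers taken in electronic energy above the separated molecules at ωB97M-V/def2-TZVP//B3LYP-D3(BJ)/def2-SVP in the gas phase, came out 2.0 kcal/mol too small, which counts as a hit. I write down that the barrier in electronic energy above the separated molecules at ωB97M-V/def2-TZVP//B3LYP-D3(BJ)/def2-SVP in the gas phase of the trimethylsilyl member lies 4.0 kcal/mol below that of the fluoro member.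

Now I go to the transition states. I want C4-C6 and C1-C5 in each member, one bond at a time. First I fix the measure: bond orders are Wiberg bond orders in the IAO basis, at B3LYP-D3(BJ)/def2-SVP. I set the two members side by side. The two members are about the same in the mean share of their change in bond order that the two forming bonds have made, the share of its change in bond order that C4-C6 has made, the share of its change in bond order that C1-C5 has made and the synchronicity, all at the transition state. I also place each transition state on its path. The transition state is early in both members.

Where does each step end? The reaction energy in electronic energy between the separate, relaxed molecules of the two sides at ωB97M-V/def2-TZVP//B3LYP-D3(BJ)/def2-SVP in the gas phase for the fluoro member, -63.9 kcal/mol, is higher than that for the trimethylsilyl member, -66.4 kcal/mol.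

One check remains, and it concerns the barriers from the geometry step. The barrier in electronic energy above the separated molecules at B3LYP-D3(BJ)/def2-SVP in the gas phase for the fluoro member, 19.4 kcal/mol, is higher than that for the trimethylsilyl member, 15.2 kcal/mol.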